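For the step `N(C(=O)c1cccc2c1cc(n2-c1n[c:5]2c(COC[CH2:6]2)c(n1)NCc1ccccc1)C)CC#C.C1(=O)[N:4](C(=O)c2ccccc21)[O:1]>>c12n(-c3n[c:5]4c(c(n3)NCc3ccccc3)COC[CH:6]4)c(C)cc1c(C(NCC#C)=O)ccc2.C1([N:4]([OH:1])C(=O)c2ccccc12)=O`, which bonds change, how long are they at the saddle point, and what is the barrier?

C6 is a ring methylene carbon of the substrate. It is bonded to the pyrimidine carbon C5 and to a second ring methylene, which carries the ring oxygen. O1 is the oxygen on N4, and N4 is bonded to both carbonyl carbons of the phthalimide oxyl. The unpaired electron is drawn on O1. The C6-H6 bond breaks and the H6-O1 bond forms. In the products C6 carries the unpaired electron and O1 carries the former H6.

As drawn, the step is a hydrogen atom transfer to the phthalimide N-oxyl radical.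

The forecaster reasoned that the carbon radical at C6 would be benzylic in character. It reasoned that the C6-H6 bond and the new oxygen-hydrogen bond would be of similar strength, and it expected a nearly symmetric transition state. The forecaster reasoned that the oxygen-hydrogen bond would be intrinsically shorter, so H6 should stand nearer O1 than C6. The forecaster thought the phthalimide oxyl would be an electrophilic abstractor that would benefit from charge transfer out of the substrate. It argued that the pyrimidine ring and the ring oxygen would weaken that polar help. It also expected weak contacts between the partners to be partly given up. The forecaster concluded that the barrier should be somewhat higher than for an electron-rich benzylic donor.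

Now the geometries. The calculation returns C6-H6 measuring 1.09 Å at the path's reactant end, with a C5-C6 distance of 1.50 Å at the start of the path and an N4-O1 distance of 1.25 Å at the reactant end. The saddle point shows 1.18 Å for H6-O1 and 1.34 Å for C6-H6. For the forming bond, the forecast of 1.20 Å for H6-O1 turned out 0.02 Å too long. The guess of 1.31 Å for C6-H6 ended up 0.03 Å too short. The neighbouring bonds come out as a C5-C6 distance of 1.46 Å at the saddle and an N4-O1 distance of 1.32 Å at the transition state. On the other side stand an H6-O1 distance of 0.98 Å at the path's product end, a C5-C6 distance of 1.41 Å at the path's end and an N4-O1 distance of 1.36 Å at the path's end.

The energies remain. Here barriers are counted from the complex of the two partners, in gas-phase electronic energy. The neural network potential OrbMol v2 provided both energies and geometries. The potential was fitted to ωB97M-V/def2-TZVPD. A small network taught on like steps at the potential's target DFT level adjusted the electronic energies and left the geometries unchanged. The step carries a 23.7 kcal/mol barrier. The blind guess of 14.0 kcal/mol for the barrier was 9.7 kcal/mol too low. For the balance of the step, the computation returns a reaction energy that comes to 5.7 kcal/mol, between the path's two minima, with the products still together as one complex. At this level, and between those minima, the step lies further uphill than the forecast of similar bond strengths suggested. Only one starting arrangement and conformer of the partners was followed. Zero-point energy is not part of the electronic energies, while a hydrogen moves in this step. Not drawn is a hydrogen bond at the end, from the former H6 to a bridging oxygen.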